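`C[C:5]#[N+:2][O-:7].COC(=O)[C:8]1=[CH:1]CCC1=O`

At the saddle point the reacting atoms C1, C5, N2, O7 and C8 form a ring of five, with a carbonyl group s-cis to the reacting double bond beside it. Three of them come from the first molecule, `C[C:5]#[N+:2][O-:7]`, where C5 carries a methyl group and is triply bonded to N2, and N2 carries the oxide oxygen O7. The remaining two come from the second molecule, `COC(=O)[C:8]1=[CH:1]CCC1=O`, a cyclopentenone in which C8 bears the methyl ester group and stands next to the ring ketone, while C1 bears a hydrogen. Two bonds form: C5-C1 is a new bond and O7-C8 is a new bond. In the drawn structures C5-N2 goes from triple to double, and C1-C8 drops to a single bond. The product is the bicycle `COC(=O)[C@:8]12C(=O)CC[C@H:1]1[C:5](C)=[N:2][O:7]2`, in which C8 has become a quaternary centre holding the ester group, the ketone carbon, C1 and O7.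

The case is of interest here for one narrow matter. All structures, the saddle point and the minima on both sides of it, were optimised at B3LYP-D3(BJ)/def2-SVP in the gas phase, and each further level was applied to them as a single point. How high is the barrier at each of these levels? How much energy does ring closure release at each? And how large is each shift against the level that supplied the geometries?

A convention is needed before any energy is quoted: barriers are counted from the separated molecules; unless something else is named they are given in electronic energy, in the gas phase, at B3LYP-D3(BJ)/def2-SVP. For the barrier the calculations show that, keeping the structures of the saddle point and of the minima on both sides as B3LYP-D3(BJ)/def2-SVP gave them, the barrier in electronic energy above the separated molecules in the gas phase is 6.5 kcal/mol at B3LYP-D3(BJ)/def2-SVP, 14.7 kcal/mol at B3LYP/def2-SVP, 5.8 kcal/mol at B3LYP-D3(BJ)/6-31G(d), 10.0 kcal/mol at B3LYP-D3(BJ)/def2-TZVP and 12.2 kcal/mol at ωB97X-D/6-311+G(d,p).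

The reaction energies are taken in the same order of levels. The geometry's own level yields a reaction energy of -34.5 kcal/mol in electronic energy between the separate, relaxed molecules of the two sides at B3LYP-D3(BJ)/def2-SVP in the gas phase. Next comes a reaction energy of -26.6 kcal/mol in electronic energy between the separate, relaxed molecules of the two sides at B3LYP/def2-SVP//B3LYP-D3(BJ)/def2-SVP in the gas phase. The two other basis sets paired with the dispersion-corrected treatment give a reaction energy of -37.6 kcal/mol in electronic energy between the separate, relaxed molecules of the two sides at B3LYP-D3(BJ)/6-31G(d)//B3LYP-D3(BJ)/def2-SVP in the gas phase and a reaction energy of -30.3 kcal/mol in electronic energy between the separate, relaxed molecules of the two sides at B3LYP-D3(BJ)/def2-TZVP//B3LYP-D3(BJ)/def2-SVP in the gas phase. The remaining level returns a reaction energy of -38.6 kcal/mol in electronic energy between the separate, relaxed molecules of the two sides at ωB97X-D/6-311+G(d,p)//B3LYP-D3(BJ)/def2-SVP in the gas phase.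

What remains is the set of shifts of the barrier, each referred to the level of the geometries. In electronic energy in the gas phase, the change from B3LYP-D3(BJ)/def2-SVP to B3LYP/def2-SVP//B3LYP-D3(BJ)/def2-SVP raises the barrier, counted from the separated molecules, by 8.2 kcal/mol. In electronic energy in the gas phase, the change from B3LYP-D3(BJ)/def2-SVP to B3LYP-D3(BJ)/6-31G(d)//B3LYP-D3(BJ)/def2-SVP moves the barrier, counted from the separated molecules, by 0.7 kcal/mol, which counts as about the same. In electronic energy in the gas phase, the change from B3LYP-D3(BJ)/def2-SVP to B3LYP-D3(BJ)/def2-TZVP//B3LYP-D3(BJ)/def2-SVP raises the barrier, counted from the separated molecules, by 3.6 kcal/mol. For the final level of the set, in electronic energy in the gas phase, the change from B3LYP-D3(BJ)/def2-SVP to ωB97X-D/6-311+G(d,p)//B3LYP-D3(BJ)/def2-SVP raises the barrier, counted from the separated molecules, by 5.7 kcal/mol.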